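What can be read off the drawing before any energy is brought in? `C[c:3]1[n:10][n:7][cH:2][n:8][n:4]1.CC(C)(C)[C:1]#[CH:6]>>CC(C)(C)[C:1]1=[CH:6][C@@:3]2(C)[N:10]=[N:7][C@@H:2]1[N:8]=[N:4]2` The azine is a six-membered ring of four nitrogens and two carbons. C3 carries a methyl group and C2 a hydrogen; in the alkyne, C1 carries a tert-butyl group and C6 a hydrogen. The new bonds are C3-C6 and C2-C1, so the methyl-bearing ring carbon meets the alkyne end that carries hydrogen, and the alkyne end with the tert-butyl group meets the ring carbon that carries hydrogen. N4-N8 and N10-N7 each rise to a double bond in the drawn product, and C1-C6 drops from a triple to a double bond.

The step drawn here, read from left to right, is a Diels-Alder reaction of an azine with an alkyne.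

How high is the barrier of this step? Before accepting any answer, a sceptic has to ask two more things: which kind of energy is meant, and from which zero is the count made? To fix terms, energies are given in electronic energy at ωB97M-V/def2-TZVP//B3LYP-D3(BJ)/def2-SVP in the gas phase and a barrier is counted from the separated molecules, unless something else is named. On that footing the calculation presents a barrier that comes to 17.5 kcal/mol in electronic energy above the separated molecules at ωB97M-V/def2-TZVP//B3LYP-D3(BJ)/def2-SVP in the gas phase.

Does that number stay put once the nuclei vibrate? Next in line comes a barrier that comes to 18.6 kcal/mol in electronic energy with zero-point energy above the separated molecules at ωB97M-V/def2-TZVP//B3LYP-D3(BJ)/def2-SVP in the gas phase. At B3LYP-D3(BJ)/def2-SVP in the gas phase, electronic energy with zero-point energy in place of electronic energy raises the barrier, counted from the separated molecules, by 1.1 kcal/mol.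

The enthalpy of activation is the difference in enthalpy between the transition state and the starting species. For this step the calculation arrives at a barrier that comes to 17.9 kcal/mol in enthalpy above the separated molecules at ωB97M-V/def2-TZVP//B3LYP-D3(BJ)/def2-SVP in the gas phase. At B3LYP-D3(BJ)/def2-SVP in the gas phase, enthalpy in place of electronic energy moves the barrier, counted from the separated molecules, by 0.4 kcal/mol: the two values count as about the same.

What happens when the kind of energy is free energy? The answer is a barrier that comes to 32.2 kcal/mol in free energy (harmonic, 1 atm) above the separated molecules at ωB97M-V/def2-TZVP//B3LYP-D3(BJ)/def2-SVP in the gas phase. At B3LYP-D3(BJ)/def2-SVP in the gas phase, free energy (harmonic, 1 atm) in place of electronic energy raises the barrier, counted from the separated molecules, by 14.7 kcal/mol. The treatment of the low modes is the next thing to test, and it brings a barrier that comes to 32.2 kcal/mol in free energy (low modes after Grimme, 1 atm) above the separated molecules at ωB97M-V/def2-TZVP//B3LYP-D3(BJ)/def2-SVP in the gas phase. The standard state remains to be questioned, and here the saddle point stands at a barrier that comes to 30.3 kcal/mol in free energy (low modes after Grimme, 1 M) above the separated molecules at ωB97M-V/def2-TZVP//B3LYP-D3(BJ)/def2-SVP in the gas phase.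

Every one of these counts starts from the separated molecules. Two partners also offer a second starting point, the complex that they form. From there the step has a barrier that comes to 23.5 kcal/mol in electronic energy above the complex of the two partners at ωB97M-V/def2-TZVP//B3LYP-D3(BJ)/def2-SVP in the gas phase. The same zero carries a barrier that comes to 25.5 kcal/mol in free energy (low modes after Grimme, 1 M) above the complex of the two partners at ωB97M-V/def2-TZVP//B3LYP-D3(BJ)/def2-SVP in the gas phase.

How far apart do the two zeros lie? Counted from the complex of the two partners the barrier in electronic energy at B3LYP-D3(BJ)/def2-SVP in the gas phase is 8.7 kcal/mol higher than counted from the separated molecules. Keep basis-set superposition in mind: with a double-zeta basis, partners that sit close use each other's basis functions, so the complex and the saddle point both come out a few kcal/mol too low relative to the separated molecules.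

Where does the step lead, once the saddle point is passed?

The step has a reaction energy of -34.2 kcal/mol in electronic energy between the minima at the two ends of the path at ωB97M-V/def2-TZVP//B3LYP-D3(BJ)/def2-SVP in the gas phase.

The path shows a reaction energy of -31.9 kcal/mol in electronic energy between the minima at the two ends of the path at B3LYP-D3(BJ)/def2-SVP in the gas phase.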